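What sits on the reacting atoms of `CC(C)C[C:9]#[CH:3].C[B:2](Cl)[Cl:7]>>CC(C)C/[C:9](=[CH:3]/[Cl:7])[B:2](C)Cl`? C3 is the alkyne end and holds one hydrogen. C9, its alkyne neighbour, holds the isobutyl group. B2 holds a methyl group and two chlorines, one of them Cl7. What must change? C9-B2 forms, C3-Cl7 forms and B2-Cl7 breaks. As drawn, from left to right, this step is a haloboration of an alkyne, boron and the halogen adding to one side over four centres.

What could be foreseen from the drawing alone? The forecaster reasoned that the methyl group on boron would raise the barrier somewhat. The open, fairly electron-rich terminal alkyne should keep it in check. The forecaster judged that the four-centre passage and the strong boron-chlorine bond being broken would cost energy. For the overall balance, the forecaster reasoned that the boron-chlorine bond and the alkyne pi bond would be traded for a carbon-boron bond and a carbon-chlorine bond. Conjugation of the new alkene with the empty boron orbital should add some stabilisation. The step should be clearly downhill, but it should stay short of dramatic because the bond lost on boron would be strong.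

How high is the climb, and counted how? Barriers are counted from the separated molecules; unless something else is named they are given in electronic energy, in the gas phase, at ωB97M-V/def2-TZVP//B3LYP-D3(BJ)/def2-SVP. The saddle point stands at an 18.6 kcal/mol barrier in electronic energy above the separated molecules at ωB97M-V/def2-TZVP//B3LYP-D3(BJ)/def2-SVP in the gas phase. The blind forecast of 18.0 kcal/mol for the barrier in electronic energy above the separated molecules at ωB97M-V/def2-TZVP//B3LYP-D3(BJ)/def2-SVP in the gas phase was 0.6 kcal/mol too low, which counts as a hit.

Is a bare electronic number enough? Adding vibrational zero-point terms gives a 19.4 kcal/mol barrier in electronic energy with zero-point energy above the separated molecules at ωB97M-V/def2-TZVP//B3LYP-D3(BJ)/def2-SVP in the gas phase. The next kind of energy gives an 18.9 kcal/mol barrier in enthalpy above the separated molecules at ωB97M-V/def2-TZVP//B3LYP-D3(BJ)/def2-SVP in the gas phase. The free energy of activation is the difference in Gibbs free energy between the saddle point and the separated molecules, the quantity that enters a rate. Its plainest form here is a 32.3 kcal/mol barrier in free energy (harmonic, 1 atm) above the separated molecules at ωB97M-V/def2-TZVP//B3LYP-D3(BJ)/def2-SVP in the gas phase. Treating the low modes separately gives a 33.0 kcal/mol barrier in free energy (low modes after Grimme, 1 atm) above the separated molecules at ωB97M-V/def2-TZVP//B3LYP-D3(BJ)/def2-SVP in the gas phase. Changing the standard state gives a 30.4 kcal/mol barrier in free energy (harmonic, 1 M) above the separated molecules at ωB97M-V/def2-TZVP//B3LYP-D3(BJ)/def2-SVP in the gas phase. With both choices the calculation arrives at a 31.1 kcal/mol barrier in free energy (low modes after Grimme, 1 M) above the separated molecules at ωB97M-V/def2-TZVP//B3LYP-D3(BJ)/def2-SVP in the gas phase.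

How much hangs on the method, with the geometries left alone? The barrier in electronic energy above the separated molecules in the gas phase, always with the saddle point and the minima on both sides as optimised at B3LYP-D3(BJ)/def2-SVP, comes to 15.4 kcal/mol at B3LYP-D3(BJ)/def2-SVP, 22.0 kcal/mol at B3LYP/6-31G(d), 14.2 kcal/mol at B3LYP-D3(BJ)/6-31G(d), 19.5 kcal/mol at M06-2X/6-311+G(d,p) and 18.6 kcal/mol at ωB97M-V/def2-TZVP. Each can be set against the level of the geometry itself. Going from B3LYP-D3(BJ)/def2-SVP to B3LYP/6-31G(d)//B3LYP-D3(BJ)/def2-SVP, in electronic energy in the gas phase, raises the barrier, counted from the separated molecules, by 6.6 kcal/mol. On the same reference, going from B3LYP-D3(BJ)/def2-SVP to B3LYP-D3(BJ)/6-31G(d)//B3LYP-D3(BJ)/def2-SVP, in electronic energy in the gas phase, lowers the barrier, counted from the separated molecules, by 1.2 kcal/mol. Finally, going from B3LYP-D3(BJ)/def2-SVP to M06-2X/6-311+G(d,p)//B3LYP-D3(BJ)/def2-SVP, in electronic energy in the gas phase, raises the barrier, counted from the separated molecules, by 4.1 kcal/mol.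

Where does the step lead? The calculation gives a reaction energy of -6.1 kcal/mol in electronic energy between the minima at the two ends of the path at ωB97M-V/def2-TZVP//B3LYP-D3(BJ)/def2-SVP in the gas phase. The step has a reaction energy of -7.4 kcal/mol in electronic energy between the minima at the two ends of the path at B3LYP-D3(BJ)/def2-SVP in the gas phase. It also shows a reaction energy of -13.4 kcal/mol in electronic energy between the separate, relaxed molecules of the two sides at ωB97M-V/def2-TZVP//B3LYP-D3(BJ)/def2-SVP in the gas phase. The blind forecast of -25.0 kcal/mol for the reaction energy in electronic energy between the separate, relaxed molecules of the two sides at ωB97M-V/def2-TZVP//B3LYP-D3(BJ)/def2-SVP in the gas phase was 11.6 kcal/mol too low.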